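The fluoro member: `F[C:7](=[CH2:9])[CH:4]=[O:2].C1C[CH:6]=[CH:8]O1>>F[C:7]1=[CH:4][O:2][C@@H:6]2CCO[C@@H:8]2[CH2:9]1`. The chloro member: `Cl[C:7](=[CH2:9])[CH:4]=[O:2].C1C[CH:6]=[CH:8]O1>>Cl[C:7]1=[CH:4][O:2][C@H:6]2CCO[C@H:8]2[CH2:9]1`. Each of the two reactions drawn here, read from left to right, is a hetero-Diels-Alder reaction of a heterodiene with an alkene.

Both reactions share the alkene, a five-membered ring of one oxygen and four carbons in which C8, bonded to the ring oxygen, carries a double bond to C6. Both also share the frame of the heterodiene, an aldehyde with the chain O2, C4, C7, C9: C4 bears the aldehyde oxygen O2 and is bonded to C7, and C7 is double-bonded to the terminal methylene carbon C9. Two bonds form, C9-C8 and O2-C6, between the two ends of the heterodiene and the two alkene carbons. No bond breaks outright. C4-O2, C9-C7 and C8-C6 each drop to a single bond, and C7-C4 rises to a double bond. The one group changed is the halogen on C7: fluorine in the fluoro member, chlorine in the chloro member. C7 is an inner carbon of the heterodiene and forms neither new bond; it stands directly next to C9 and two bonds away from O2. Each product is a bicycle: a new six-membered ring of O2, C4, C7, C9, C8 and C6, fused along C8-C6 to the five-membered ring of the alkene. The halogen stays on C7, now in the ring double bond to C4.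

Which barrier is the lower is said only for gaps over 1.0 kcal/mol; for either member a barrier is the height above the separated molecules; the barriers are told at B3LYP-D3(BJ)/def2-SVP, in the gas phase, all of them; each structure is optimised at B3LYP-D3(BJ)/def2-SVP, and the harmonic frequencies are computed on it at the same level; zero-point-corrected means that the zero-point energy of the harmonic vibrations is added to the electronic energy. The members are compared by their endo transition states, and the exo ones are left out. The fluoro member's barrier stands at 19.8 kcal/mol and the chloro member's at 17.3 kcal/mol in electronic energy: the chloro member has the lower one, by 2.5 kcal/mol. The barriers in the zero-point-corrected energy are 21.3 kcal/mol for the fluoro member and 18.9 kcal/mol for the chloro member: the two lie 2.4 kcal/mol apart, and the chloro member has the lower barrier. With the change of the kind of energy the fluoro member's barrier moves by +1.5 kcal/mol and the chloro member's by +1.6 kcal/mol; the gap, the chloro member's barrier less the fluoro member's, goes from -2.5 kcal/mol to -2.4 kcal/mol: a move of 0.1 kcal/mol. Across 110 counted pairs of 138 reactions in this class, barriers move by 1.7 kcal/mol in the median, gaps by 0.2 kcal/mol, each taken without its sign; in eight of ten pairs the gap moves by 0.2 kcal/mol at most; the order that is called in electronic energy, in 65 pairs, stands in the zero-point-corrected energy in 64, is turned round in none and is too close to call in 1; this pair is one of those counted. Should a further pair of this class come up, the gap in electronic energy carries over to the zero-point-corrected energy as it is, within 0.2 kcal/mol in eight cases of ten; the barriers themselves move at least twice as far: 1.7 kcal/mol in the median against 0.2 kcal/mol; these numbers are on the change of the kind of energy alone, not on how true the harmonic treatment is. This pair's own move of the gap, 0.1 kcal/mol, lies within the 0.2 kcal/mol of eight in ten; and the order stands: the lower barrier is the chloro member's in electronic energy and in the zero-point-corrected energy.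

How often such an estimate holds was counted on some computed cases of the class; for further cases it may hold less often.

With the geometries unchanged, a better level, ωB97M-V/def2-TZVP, gives electronic barriers of 27.9 kcal/mol for the fluoro member and 25.0 kcal/mol for the chloro member.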